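Groups at the reacting atoms first, read off the drawing of the step: `C[N-:1][N+:3]#[C:8]C(F)(F)F.COC[CH:6]=[CH2:4]>>COC[C@H:6]1[N:1](C)[N:3]=[C:8](C(F)(F)F)[CH2:4]1`. As drawn, from left to right, this step is a 1,3-dipolar cycloaddition of a nitrile imine to an alkene.

The first molecule offers a chain of three reacting atoms, C8, N3 and N1. C8 carries a trifluoromethyl group and no hydrogen, and a triple bond joins it to N3 as drawn. N3 has the formal plus charge and bears nothing beyond its two neighbours. N1 has the formal minus charge and carries a methyl group as its one substituent. The second molecule offers two reacting atoms, C6 and C4, joined by a double bond. C4 is a methylene end, with two hydrogens and no other group. C6 has one hydrogen and a methoxymethyl group, with the oxygen one carbon away from C6. Neither reacting carbon of the alkene holds a heteroatom directly.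

Two bonds have to form. C8-C4 forms, joining the carbon with the trifluoromethyl group to the methylene end. N1-C6 forms, joining the methylated nitrogen to the carbon with the methoxymethyl group. In the same step, C8-N3 drops from triple to double as drawn, and C4-C6 drops to a single bond. No bond is drawn as breaking: every atom of both molecules stays in the product.

New in the product is a five-membered ring of C4, C6, N1, N3 and C8, neutral as drawn, with both formal charges gone. C8 now bears the trifluoromethyl group and the ring double bond to N3, C4 is a ring methylene, N1 has three single bonds, one of them to its methyl group, and C6 is a stereocentre with the methoxymethyl group.

Gas phase, electronic energies, barriers from the complex of the two partners; the geometries come from B3LYP-D3(BJ)/def2-SVP. The two molecules first bind to a complex that lies 6.6 kcal/mol below them at B3LYP-D3(BJ)/def2-SVP; from the separated molecules the saddle point stands at 0.3 kcal/mol: the barriers here count from the complex, where the climb starts. One caution: in a basis of this size each partner borrows the other's basis functions once the two are close, which lowers the complex and the transition state by a few kcal/mol against the separated molecules (basis-set superposition). 6.9 kcal/mol at B3LYP-D3(BJ)/def2-SVP, 10.1 kcal/mol at ωB97M-V/def2-TZVP: this step's barrier moves by +3.2 kcal/mol between the two. Over 285 steps of the class, computed alike, that change has a median of +1.8 kcal/mol; its middle eight tenths run from +0.5 kcal/mol to +3.1 kcal/mol: this step lies over the upper end of that span. What to allow for on a next step of this class computed alike: 1.3 kcal/mol around the barrier at B3LYP-D3(BJ)/def2-SVP with the class's median added, as in eight of ten or more of these steps. This step's own sum, 8.7 kcal/mol, misses its barrier at ωB97M-V/def2-TZVP by 1.4 kcal/mol: more than the allowance; taken as it is, the barrier at B3LYP-D3(BJ)/def2-SVP misses that at ωB97M-V/def2-TZVP by 3.2 kcal/mol; this step is itself among the 285 steps counted.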